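I start where the forecaster started. It saw the structures and the bonds that change. It saw no calculated number. I write the step down: `O=c1o[c:7](C(F)(F)F)[cH:9][cH:2][cH:3]1.FC(F)(F)[C:5]#[CH:1]>>O=C1O[C@@:7]2(C(F)(F)F)[CH:9]=[CH:2][C@@H:3]1[CH:1]=[C:5]2C(F)(F)F`. The step drawn here, read from left to right, is a Diels-Alder reaction of a 2-pyrone with an alkyne. Partner A is `O=c1[cH:3][cH:2][cH:9][c:7](C(F)(F)F)o1`, which bears C2, C3, C7 and C9, and partner B is `[CH:1]#[C:5]C(F)(F)F`, which bears C1 and C5.

I read the drawing. C7 bears the trifluoromethyl group and the ring oxygen. C3 stands next to the carbonyl carbon. On the alkyne, C5 bears the second trifluoromethyl group and C1 bears a hydrogen. Two bonds form, C3-C1 and C7-C5.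

Now the forecaster's road, step by step. It reasoned that the lactone carbonyl and the trifluoromethyl group on C7 would leave partner A a weak donor. The forecaster judged partner B to be electron-poor as well. It concluded that neither pairing of the two would be favourable. It also reasoned that the ring would give up stabilization. From all this it guessed a value for the barrier.

Then the lengths. The forecaster reasoned that the two trifluoromethyl groups on C7 and C5 would keep that distance long. It expected C3-C1 to be the closer contact because C1 should be the more electrophilic end of the alkyne. It guessed a figure for each.

Last, the look of the saddle point. The forecaster reasoned that both bonds would still be stretched at that point. It thought the ring would have lost much of its planarity by then. It concluded that the transition state would sit in the middle of the path.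

I leave the forecast there and turn to the calculation. Before any energy I fix the convention: what follows is free energy (harmonic, 1 M) at ωB97M-V/def2-TZVP on geometries from B3LYP-D3(BJ)/def2-SVP in the gas phase wherever nothing else is named, with each barrier counted from the separated molecules.

I look for the saddle point. The optimised structure has a single imaginary frequency of 455i cm-1. The path has a single stage.

Which orbitals face each other? I take the frontier levels one partner at a time. Partner A offers the HOMO of partner A at -7.3 eV at B3LYP-D3(BJ)/def2-SVP and the LUMO of partner A at -2.5 eV at B3LYP-D3(BJ)/def2-SVP. Partner B offers the HOMO of partner B at -8.9 eV at B3LYP-D3(BJ)/def2-SVP and the LUMO of partner B at -0.3 eV at B3LYP-D3(BJ)/def2-SVP. The gap from the HOMO of partner B to the LUMO of partner A at B3LYP-D3(BJ)/def2-SVP, 6.4 eV, is smaller than the gap from the HOMO of partner A to the LUMO of partner B at B3LYP-D3(BJ)/def2-SVP, 6.9 eV.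

Next I price the climb in pieces. Partner A needs 17.5 kcal/mol of electronic energy to distort partner A into its transition-state shape at B3LYP-D3(BJ)/def2-SVP in the gas phase. Partner B needs 16.4 kcal/mol of electronic energy to distort partner B into its transition-state shape at B3LYP-D3(BJ)/def2-SVP in the gas phase. Against both stands an electronic interaction energy of -15.9 kcal/mol between the two distorted partners at the transition state at B3LYP-D3(BJ)/def2-SVP in the gas phase. The 17.5 kcal/mol of electronic energy to distort partner A, the 16.4 kcal/mol of electronic energy to distort partner B and the electronic interaction energy of -15.9 kcal/mol between them add up to the barrier of 18.0 kcal/mol in electronic energy above the separated molecules at B3LYP-D3(BJ)/def2-SVP in the gas phase.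

I want the figure for the whole step now. The step comes out with a 34.9 kcal/mol barrier in free energy (harmonic, 1 M) above the separated molecules at ωB97M-V/def2-TZVP//B3LYP-D3(BJ)/def2-SVP in the gas phase. The blind forecast of 33.0 kcal/mol for the barrier in free energy (harmonic, 1 M) above the separated molecules at ωB97M-V/def2-TZVP//B3LYP-D3(BJ)/def2-SVP in the gas phase lies 1.9 kcal/mol under the calculated value and counts as a hit. At the far end of the step stands a reaction energy in free energy (harmonic, 1 M) between the separate, relaxed molecules of the two sides at ωB97M-V/def2-TZVP//B3LYP-D3(BJ)/def2-SVP in the gas phase that comes to -27.4 kcal/mol.

Back to the saddle point and its geometry. The new contacts come one at a time. The optimised structure has C3-C1 at 2.17 Å at the transition state. The forecast of 2.15 Å for C3-C1 is 0.02 Å shorter than the calculated value and counts as a hit. Then comes C7-C5 at 2.35 Å. The forecast of 2.45 Å for C7-C5 is 0.10 Å longer than the calculated value and counts as a hit.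

Lengths alone leave me short of a measure for the electrons, so I define one. By bond order is meant the Wiberg bond order in the IAO basis, by charge the IAO charge, at B3LYP-D3(BJ)/def2-SVP. Does charge move between the partners? Partner A has given up 0.07 e of charge at the transition state, and partner B has taken up 0.07 e of charge at the transition state.

Now the bonds themselves. The new contacts show C3-C1 with a bond order of 0.35 at the transition state and C7-C5 with a bond order of 0.28. Inside the ring I find C2-C9 with a bond order of 1.44, C3-C2 with a bond order of 1.39 and C9-C7 with a bond order of 1.39. The old alkyne bond stands as C1-C5 with a bond order of 2.45. The pair of new bonds has a synchronicity of 0.90 at the transition state.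

One question remains: how far along the path is this point? C3-C1 stands at 35% of its change in bond order at the transition state. C7-C5 stands at 29% of its change in bond order. On average the two forming bonds stand at 32% of their change in bond order. The blind forecast that the transition state would be central does not hold: the saddle point is early.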